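`COC(=O)[CH:2]=[N+:4]=[N-:5].COC(C[C:1]#[CH:7])OC`

Let us begin with what sits on the reacting atoms. C2 bears one hydrogen and the ester group, and it is double-bonded to N4, which is bonded in turn to the terminal nitrogen N5. On the other molecule, C7 is the alkyne end with its hydrogen, and C1 carries a methylene that leads to a carbon with two methoxy groups. We write the step on the board: `COC(=O)[CH:2]=[N+:4]=[N-:5].COC(C[C:1]#[CH:7])OC>>COC(=O)[C@H:2]1[N:4]=[N:5][C:1](CC(OC)OC)=[CH:7]1`. As drawn, from left to right, this step is a 1,3-dipolar cycloaddition of a diazo compound to an alkyne. As drawn, C2-C7 forms, N5-C1 forms, C1-C7 drops to a double bond, and C2-N4 drops to a single bond. The product has a five-membered ring.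

From the structures one would expect the ester group on C2 to lower the frontier orbitals of the dipole, and that should help it meet an alkyne whose only substituent is a saturated chain. The forecaster reasoned that this chain would neither speed nor greatly slow the addition. The forecaster judged that in the s-trans arrangement the ester would stabilise the dipole slightly less well. For the overall energy, the forecaster reasoned that one carbon-carbon pi bond and one pi bond of the dipole would be traded for two new sigma bonds. The forecaster expected some of that gain to be lost to the closing of the ring and to the dipole's lost delocalisation.

We need a convention before an energy goes on the board: unless something else is named, an energy here is an electronic energy at ωB97M-V/def2-TZVP on geometries from B3LYP-D3(BJ)/def2-SVP in the gas phase and a barrier is counted from the separated molecules. For the climb to the saddle point, the calculation has a 19.5 kcal/mol barrier in electronic energy above the separated molecules at ωB97M-V/def2-TZVP//B3LYP-D3(BJ)/def2-SVP in the gas phase. The blind forecast of 18.0 kcal/mol for the barrier in electronic energy above the separated molecules at ωB97M-V/def2-TZVP//B3LYP-D3(BJ)/def2-SVP in the gas phase was 1.5 kcal/mol too low, which counts as a hit.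

Now we move the zero to the complex of the two partners, the minimum at the reactant end of the path, and there the same saddle point stands with a 25.8 kcal/mol barrier in electronic energy above the complex of the two partners at ωB97M-V/def2-TZVP//B3LYP-D3(BJ)/def2-SVP in the gas phase. That second zero exists on the level of the geometries too. Counted from the complex of the two partners the barrier in electronic energy at B3LYP-D3(BJ)/def2-SVP in the gas phase is 9.4 kcal/mol higher than counted from the separated molecules. The depth of the complex is no sharp number here: in a double-zeta basis close partners borrow each other's basis functions, and that lowers both the complex and the transition state by a few kcal/mol against the separated molecules.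

Next we keep the geometries, go back to the separated molecules and change the level alone. Side by side, on the geometries optimised at B3LYP-D3(BJ)/def2-SVP, the saddle point's and those of the minima on both sides, the barrier in electronic energy above the separated molecules in the gas phase comes to 14.3 kcal/mol at B3LYP-D3(BJ)/def2-SVP, 17.4 kcal/mol at PBE0-D3(BJ)/def2-TZVP, 22.5 kcal/mol at ωB97X-D/def2-TZVP and 19.5 kcal/mol at ωB97M-V/def2-TZVP. Measured against the level of the geometries, from B3LYP-D3(BJ)/def2-SVP to PBE0-D3(BJ)/def2-TZVP//B3LYP-D3(BJ)/def2-SVP the barrier, counted from the separated molecules, rises by 3.1 kcal/mol; both barriers are in electronic energy in the gas phase. In the same comparison, from B3LYP-D3(BJ)/def2-SVP to ωB97X-D/def2-TZVP//B3LYP-D3(BJ)/def2-SVP the barrier, counted from the separated molecules, rises by 8.2 kcal/mol; both barriers are in electronic energy in the gas phase.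

Last come the continuum media, two models for each of two solvents. The barrier, counted from the separated molecules, rises by 1.9 kcal/mol on the way from the gas phase into a conductor-like polarizable continuum model of toluene, at B3LYP-D3(BJ)/def2-SVP, in electronic energy. The barrier, counted from the separated molecules, rises by 1.3 kcal/mol on the way from the gas phase into the SMD (solvation model based on density) continuum model of toluene, at B3LYP-D3(BJ)/def2-SVP, in electronic energy. The second solvent gets the same two treatments. The barrier, counted from the separated molecules, rises by 3.3 kcal/mol on the way from the gas phase into a conductor-like polarizable continuum model of acetonitrile, at B3LYP-D3(BJ)/def2-SVP, in electronic energy. The barrier, counted from the separated molecules, rises by 2.7 kcal/mol on the way from the gas phase into the SMD (solvation model based on density) continuum model of acetonitrile, at B3LYP-D3(BJ)/def2-SVP, in electronic energy.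

So where does the step lead? The two sides stand at a reaction energy that comes to -49.0 kcal/mol in electronic energy between the separate, relaxed molecules of the two sides at ωB97M-V/def2-TZVP//B3LYP-D3(BJ)/def2-SVP in the gas phase. The blind forecast of -44.0 kcal/mol for the reaction energy in electronic energy between the separate, relaxed molecules of the two sides at ωB97M-V/def2-TZVP//B3LYP-D3(BJ)/def2-SVP in the gas phase was 5.0 kcal/mol too high. The path itself shows a reaction energy that comes to -42.7 kcal/mol in electronic energy between the minima at the two ends of the path at ωB97M-V/def2-TZVP//B3LYP-D3(BJ)/def2-SVP in the gas phase. The geometry's level has a reaction energy that comes to -37.3 kcal/mol in electronic energy between the minima at the two ends of the path at B3LYP-D3(BJ)/def2-SVP in the gas phase.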